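Let us begin with what is on the board. The first molecule is `CC(C)(C)[CH:4]=[N+:3]=[N-:8]`. A tert-butyl group sits on C4, which also has one hydrogen, and C4 is joined to N3, which bears the formal plus charge; N8 at the outer end bears the formal minus charge and carries no substituent. The second molecule is `N#CC[C:7]#[CH:9]`. C9 is the bare end of the triple bond with its one hydrogen, and C7 carries the cyanomethyl group, a methylene with the cyano group on it.

Each end of the three-atom unit C4, N3, N8 must find a carbon of the triple bond, and a five-membered ring closes. We can pair the ends up in two ways. One pairing is `CC(C)(C)[CH:4]=[N+:3]=[N-:8].N#CC[C:7]#[CH:9]>>CC(C)(C)[C@@H:4]1[N:3]=[N:8][CH:9]=[C:7]1CC#N`. Here C4-C7 forms and N8-C9 forms; we call this the substituted carbon at carbon path, and its product is `CC(C)(C)[C@@H]1N=NC=C1CC#N`. The other pairing is `CC(C)(C)[CH:4]=[N+:3]=[N-:8].N#CC[C:7]#[CH:9]>>CC(C)(C)[C@@H:4]1[N:3]=[N:8][C:7](CC#N)=[CH:9]1`. Here C4-C9 forms and N8-C7 forms; this is the substituted carbon at nitrogen path, and its product is `CC(C)(C)[C@H:4]1[CH:9]=[C:7](CC#N)[N:8]=[N:3]1`. In both products C4-N3 drops to a single bond, and C7-C9 drops from a triple to a double bond. In the first product C7 with its cyanomethyl group is bonded to C4, and in the second product C9 is bonded to C4.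

What would one expect from the structures alone? The forecaster reasoned that C4 would be the nucleophilic end of the dipole and that N8 would be the electrophilic end. It reasoned that the cyano group would polarize the triple bond slightly and that C9 would be the better electrophilic site. The forecaster thought that orbital matching should then place C4 on C9 and N8 on C7. It argued that the tert-butyl group would stay away from the cyanomethyl chain on that path, and it argued that the other path would pack the two substituents onto adjacent ring atoms. The forecaster expected that the substituted carbon at nitrogen path would have the lower barrier. The forecaster judged that this pair would be only mildly polarized, and it reasoned that this should limit the gap between the two barriers.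

Barriers are counted from the separated molecules; unless something else is named they are given in electronic energy, in the gas phase, at ωB97M-V/def2-TZVP//B3LYP-D3(BJ)/def2-SVP. The blind forecast that the substituted carbon at nitrogen path would have the lower barrier holds: the barrier in electronic energy above the separated molecules at ωB97M-V/def2-TZVP//B3LYP-D3(BJ)/def2-SVP in the gas phase on the substituted carbon at nitrogen path, 11.2 kcal/mol, is lower than that on the substituted carbon at carbon path, 12.6 kcal/mol. As for the size of the separation, the blind forecast of 2.5 kcal/mol for the gap by which the substituted carbon at nitrogen path would lie below the other, both barriers taken in electronic energy above the separated molecules at ωB97M-V/def2-TZVP//B3LYP-D3(BJ)/def2-SVP in the gas phase, came out 1.1 kcal/mol too large, which counts as a hit.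

Now we follow each path to its saddle point. By bond order is meant the Wiberg bond order in the IAO basis, at B3LYP-D3(BJ)/def2-SVP. On both paths the reacting atoms form a ring of five atoms at the transition state. Take the substituted carbon at carbon path: the optimised structure has C4-C7 at 2.32 Å and N8-C9 at 2.26 Å at the transition state of the substituted carbon at carbon path. C4-C7 has covered 29% of the way to its product bond order, and N8-C9 has covered 24% of the way to its product bond order. We draw the substituted carbon at nitrogen path beside it, and the calculation finds C4-C9 at 2.27 Å and N8-C7 at 2.36 Å at the transition state of the substituted carbon at nitrogen path. C4-C9 has covered 29% of the way to its product bond order, and N8-C7 has covered 20% of the way to its product bond order. Placing both saddle points along their paths, the transition state is early in both paths.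

Now we set the two saddle points side by side. The barrier in electronic energy above the separated molecules at ωB97M-V/def2-TZVP//B3LYP-D3(BJ)/def2-SVP in the gas phase of the substituted carbon at nitrogen path lies 1.4 kcal/mol below that of the substituted carbon at carbon path. With that gap on the board, the substituted carbon at nitrogen path is favoured over the substituted carbon at carbon path, of the paths computed.

Beyond the saddle points we come to the two ring products, and there the reaction energy in electronic energy between the separate, relaxed molecules of the two sides at ωB97M-V/def2-TZVP//B3LYP-D3(BJ)/def2-SVP in the gas phase on the substituted carbon at carbon path, -60.0 kcal/mol, is higher than that on the substituted carbon at nitrogen path, -63.4 kcal/mol. We add a second pair of barriers to the board, and the barrier in electronic energy above the separated molecules at B3LYP-D3(BJ)/def2-SVP in the gas phase on the substituted carbon at carbon path, 8.9 kcal/mol, is higher than that on the substituted carbon at nitrogen path, 7.7 kcal/mol.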